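What happens to the atoms of this molecule from one side of the arrow to the other?

Start with the drawing: `COc1cccc(/[C:4](=[N:8]\C)[O:3][C:5](C)=O)c1>>COc1cccc([C:4]([N:8](C)[C:5](C)=O)=[O:3])c1`. As drawn, from left to right, this step is a Mumm rearrangement.

On the left, the reactant is built around C4. This carbon carries a six-membered benzene ring, a double bond to N8 and a single bond to O3. The ring has a methoxy group meta to the ring carbon that holds C4. N8 bears one methyl group, and that is its only substituent besides C4. O3 links C4 to C5, and C5 is the carbonyl carbon of an acetyl group: it holds a methyl group and a doubly bonded oxygen of its own. The reactant therefore has one carbonyl group, the one at C5.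

On the right stands an imide. N8 now bears three carbon substituents: its methyl group and the two carbonyl carbons C4 and C5. O3 has become the carbonyl oxygen of C4 and is bonded to no other atom. The product has two carbonyl groups, and both are attached to N8.

Now compare the two sides bond by bond. N8-C5 forms and is the new bond on the product side, while O3-C5 breaks. C5 passes from O3 to N8, and these two atoms are both neighbours of C4. At C4 itself, C4-O3 rises to a double bond and C4-N8 drops to a single bond.

The comparison is of electronic energies in the gas phase; reaction energies are differences between the reactant and the product, each at its lowest located minimum; only the level of the energy changes: the geometries are those of B3LYP-D3(BJ)/def2-SVP. For this step the calculation gives a reaction energy of -19.1 kcal/mol at B3LYP-D3(BJ)/def2-SVP and of -16.9 kcal/mol at B3LYP-D3(BJ)/def2-TZVP, a shift of +2.2 kcal/mol. Over 147 counted steps of this class, the same change of level shifts the reaction energy by +2.1 kcal/mol in the median, by +1.2 kcal/mol to +2.8 kcal/mol in eight of ten; among those counted, this step lies inside that span. On a further step of the class, the estimate of the reaction energy at B3LYP-D3(BJ)/def2-TZVP is the value at B3LYP-D3(BJ)/def2-SVP plus 2.1 kcal/mol, allowing 0.9 kcal/mol, as far as that span reaches from the median; it is the shift's spread that the margin measures: how near either level comes to the true value is another matter. On this step: -19.1 kcal/mol plus 2.1 kcal/mol gives -17.0 kcal/mol, against -16.9 kcal/mol at B3LYP-D3(BJ)/def2-TZVP; the difference, 0.1 kcal/mol, is inside the margin.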